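Question: which of the two orientations of the azide `N#CC[N:1]=[N+:3]=[N-:9]` across the enol ether `C[C:4](C)=[CH:7]OC(C)C` has the lower barrier, and how do the two transition states compare?

Start with the drawn structures. In the azide, N1 carries the cyanomethyl group, N3 stands in the middle of the chain, and N9 is its bare end. In the enol ether, C7 carries one hydrogen and the isopropoxy oxygen, while C4 carries two methyl groups. C7 and C4 are joined by the double bond. Either end of that double bond can meet either end of the azide, and each pairing closes a ring of five atoms.

Each of the two pairings has a name. The methyl-bearing carbon at terminal nitrogen path is drawn as `N#CC[N:1]=[N+:3]=[N-:9].CC(C)O[CH:7]=[C:4](C)C>>CC(C)O[C@H:7]1[N:1](CC#N)[N:3]=[N:9][C:4]1(C)C`. In it N1-C7 and N9-C4 form, and the carbon with the oxygen ends up next to the nitrogen with the cyanomethyl group. The methyl-bearing carbon at substituted nitrogen path is drawn as `N#CC[N:1]=[N+:3]=[N-:9].CC(C)O[CH:7]=[C:4](C)C>>CC(C)O[C@H:7]1[N:9]=[N:3][N:1](CC#N)[C:4]1(C)C`. In it N1-C4 and N9-C7 form, and the carbon with the two methyl groups ends up next to that nitrogen. On both paths C4-C7 drops to a single bond, and N1-N3 drops to a single bond.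

The forecaster reasoned that the isopropoxy oxygen would push electron density through the double bond onto C4. It reasoned that C4 would be the nucleophilic end and that C7 would be the less nucleophilic one. The forecaster thought that N9 would be the electrophilic end for that carbon. It thought that N1 would prefer the carbon carrying the oxygen. The forecaster argued that the two methyl groups on C4 should be kept apart from the cyanomethyl group on N1. The forecaster judged that these two lines of thought would reinforce each other. The forecaster expected that the methyl-bearing carbon at terminal nitrogen path would have the lower barrier, and it reasoned that the gap would be a clear one.

The setting, unless another is named: electronic energy, ωB97M-V/def2-TZVP//B3LYP-D3(BJ)/def2-SVP, the gas phase, with a barrier measured from the separated molecules. Now the order of the two barriers: the blind forecast that the methyl-bearing carbon at terminal nitrogen path would have the lower barrier holds: the barrier in electronic energy above the separated molecules at ωB97M-V/def2-TZVP//B3LYP-D3(BJ)/def2-SVP in the gas phase on the methyl-bearing carbon at substituted nitrogen path, 20.4 kcal/mol, is higher than that on the methyl-bearing carbon at terminal nitrogen path, 14.8 kcal/mol. The blind forecast of 4.0 kcal/mol for the gap by which the methyl-bearing carbon at terminal nitrogen path would lie below the other, both barriers taken in electronic energy above the separated molecules at ωB97M-V/def2-TZVP//B3LYP-D3(BJ)/def2-SVP in the gas phase, came out 1.6 kcal/mol too small, which counts as a hit. In the calculation, the barrier in electronic energy above the separated molecules at ωB97M-V/def2-TZVP//B3LYP-D3(BJ)/def2-SVP in the gas phase of the methyl-bearing carbon at terminal nitrogen path lies 5.6 kcal/mol below that of the methyl-bearing carbon at substituted nitrogen path. Of the two, the methyl-bearing carbon at terminal nitrogen path is favoured over the methyl-bearing carbon at substituted nitrogen path, of the paths computed.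

Next come the transition states themselves. Charges are IAO charges and bond orders are Wiberg bond orders in the IAO basis, at B3LYP-D3(BJ)/def2-SVP. The transition state is early in both paths. Take the two forming bonds of one path at a time. N9-C4 has covered 46% of the way to its product bond order at the transition state of the methyl-bearing carbon at terminal nitrogen path, and N1-C7 has covered 21% of the way to its product bond order. At the transition state of the methyl-bearing carbon at terminal nitrogen path, N9-C4 is further along than N1-C7. Now the second path. N1-C4 has covered 29% of the way to its product bond order at the transition state of the methyl-bearing carbon at substituted nitrogen path, and N9-C7 has covered 36% of the way to its product bond order.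

The charges at the two transition states come next, starting from the bare end of the azide. The charge on N9 at the transition state of the methyl-bearing carbon at substituted nitrogen path, -0.20 e, and that at the transition state of the methyl-bearing carbon at terminal nitrogen path, -0.18 e, are about the same. The carbons of the enol ether carry 0.12 e on C7 at the transition state of the methyl-bearing carbon at terminal nitrogen path and 0.02 e on C4. On the other path they carry 0.05 e on C7 at the transition state of the methyl-bearing carbon at substituted nitrogen path and 0.06 e on C4. At the nitrogen with the cyanomethyl group, the charge on N1 at the transition state of the methyl-bearing carbon at terminal nitrogen path, -0.31 e, is more negative than that at the transition state of the methyl-bearing carbon at substituted nitrogen path, -0.24 e. Does the charge on N1 at the transition state go along with the barrier here?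

In this pair the lower barrier in electronic energy above the separated molecules at ωB97M-V/def2-TZVP//B3LYP-D3(BJ)/def2-SVP in the gas phase goes with the more negative charge on N1 at the transition state.

Now the reaction energies. The reaction energy in electronic energy between the separate, relaxed molecules of the two sides at ωB97M-V/def2-TZVP//B3LYP-D3(BJ)/def2-SVP in the gas phase on the methyl-bearing carbon at substituted nitrogen path, -33.9 kcal/mol, is higher than that on the methyl-bearing carbon at terminal nitrogen path, -38.4 kcal/mol. One comparison of the barriers remains. The barrier in electronic energy above the separated molecules at B3LYP-D3(BJ)/def2-SVP in the gas phase on the methyl-bearing carbon at terminal nitrogen path, 7.7 kcal/mol, is lower than that on the methyl-bearing carbon at substituted nitrogen path, 13.0 kcal/mol.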